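The step as drawn is `COC(=O)[c:1]1nc[cH:5][n:2][n:4]1.C[C:8]#[CH:6]>>COC(=O)[c:1]1nc[cH:5][c:8](C)[cH:6]1.[N:2]#[N:4]`: the ester group sits on the reacting atom C1 of the triazine and a hydrogen on its reacting atom C5, while the methyl group sits on C8 of propyne and a hydrogen on C6. As drawn, from left to right, this step is a Diels-Alder reaction of a triazine or pyridazine with an alkyne in which dinitrogen leaves in the same kinetic step. From the saddle point the path followed at this level leads down to the aromatic ring and dinitrogen and passes the bicyclic adduct's geometry without stopping at a minimum. The left side consists of two molecules. `COC(=O)[c:1]1nc[cH:5][n:2][n:4]1` is the methyl ester of a triazine, and its six-membered ring contains three nitrogen atoms and three carbon atoms. `[CH:6]#[C:8]C` is propyne, an alkyne with its triple bond at the end of a three-carbon chain. The right side also consists of two molecules. `COC(=O)[c:1]1[cH:6][c:8](C)[cH:5]cn1` is the methyl ester of a pyridine, and its six-membered ring contains one nitrogen atom and five carbon atoms. `[N:2]#[N:4]` is dinitrogen. Two new carbon-carbon bonds stand on the product side, C1-C6 and C5-C8. The bonds C1-N4 and N2-C5 are gone from it. C6 takes the ring place held by N4, and C8 takes the ring place held by N2. N2 and N4 are adjacent ring atoms of the triazine on the left and the two atoms of dinitrogen, joined by a triple bond, on the right. C6 and C8 are joined by the triple bond of propyne on the left and are adjacent ring atoms of the pyridine on the right. The hydrogen-bearing alkyne carbon is the one bonded to the ester-bearing C1, and the methyl-bearing alkyne carbon is the one bonded to C5. Throughout this class two molecules become two others; a single level serves throughout, B3LYP-D3(BJ)/def2-SVP in the gas phase, for geometries and harmonic frequencies too; each reaction energy is the difference between the separate, relaxed molecules of the two sides: what the product side has, less what the reactant side has; each species counts as an ideal gas at 1 atm, 298.15 K. The correction of this step is +1.9 kcal/mol: its reaction energy is -103.7 kcal/mol in electronic energy and -101.8 kcal/mol in free energy. By itself the entropy term is +0.3 kcal/mol: no molecule is gained or lost, so little free motion is traded for vibration or back; the remaining +1.6 kcal/mol of the correction comes from zero-point energy and thermal enthalpy. Over 2,071 computed steps of every class in which two molecules become two others (up to 23 non-hydrogen atoms), +1.9 kcal/mol is the median correction, and from +0.1 kcal/mol to +3.7 kcal/mol lie four in five; for a similar step of a class not counted here: add 1.9 kcal/mol to its electronic reaction energy; margin 1.8 kcal/mol. A step run backwards has the opposite correction, though, so that estimate holds only for steps like those counted. Within the class, over 156 counted steps, the correction has its median at +3.9 kcal/mol; +2.1 kcal/mol to +4.9 kcal/mol holds four of five; the step told here stands under that range. For a further step of the class: add 3.9 kcal/mol to its electronic reaction energy to obtain the one in free energy; margin 1.8 kcal/mol (how far that range reaches from its median); the two margins come from how far the corrections scatter; the error of the level itself is in neither. On this step the rule by the count of molecules gives -101.8 kcal/mol, which is the computed value to the tenth. By the class's rule the estimate is -103.7 kcal/mol plus 3.9 kcal/mol, or -99.8 kcal/mol: a gap of 2.0 kcal/mol to the computed -101.8 kcal/mol, outside that rule's margin of 1.8 kcal/mol; on this step the rule by the count of molecules is the closer of the two.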